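Own notes, this step as drawn: `N#C[C:3]#[N+:7][O-:4].CC[C:5]#[C:6]C(=O)OC>>CC[c:5]1[c:3](C#N)[n:7][o:4][c:6]1C(=O)OC`.

Groups at the reacting atoms, read straight off the drawing. C3 carries a cyano group, and its other neighbour is N7. N7 has a formal plus charge. O4 is bonded to N7 alone and has a formal minus charge. Neither N7 nor O4 has a substituent of its own. The two ends of the alkyne differ: C5 carries an ethyl group, attached through its methylene end, and C6 carries the methyl ester, attached through its carbonyl carbon. None of the reacting atoms bears a hydrogen.

As drawn, from left to right, this step is a 1,3-dipolar cycloaddition of a nitrile oxide to an alkyne.

Now the account, atom by atom. Two bonds form, C3-C5 and O4-C6. Nothing is drawn as breaking. In words, the carbon that holds the cyano group joins the carbon that holds the ethyl group, and the oxygen joins the carbon that holds the ester. The alkyne has two different ends, so two pairings are conceivable, and this step is the one with the oxygen on the ester end.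

The product is a neutral five-membered ring of three carbons, one nitrogen and one oxygen, with the nitrogen and the oxygen adjacent. Walking round it: C3 to N7, N7 to O4, O4 to C6, C6 to C5, and C5 back to C3. C3-N7 and C5-C6 are drawn triple in the reactants, and both are ring bonds in the product. The formal charges on N7 and O4 are gone from the drawing.

Substituents in the product, for later reference: the cyano group on C3, beside N7; the ethyl group on C5, between C3 and C6; the ester on C6, beside O4. The triple bond of the cyano group, the ester carbonyl and the ethyl group are drawn the same on both sides of the arrow. At the saddle point the reacting atoms C3, N7, O4, C6 and C5 form a ring of five atoms.

Counted from the complex of the two partners, the energies are electronic, at B3LYP-D3(BJ)/def2-SVP in the gas phase; how far a bond has come is measured by the share made of its change in Wiberg bond order from end to end of the path. 19.3 kcal/mol is the barrier, -72.5 kcal/mol the reaction energy. At the saddle point C3-C5 measures 2.19 Å (bond order 0.27) and O4-C6 measures 2.41 Å (bond order 0.17). There the two forming bonds have come 19% of their way on the mean; in its class, 118 steps computed alike, the median is 18% and eight of ten lie between 16% and 20%: this step lies at the upper edge of that span, within a point of its end. These steps split at their median reaction energy, -76.2 kcal/mol: the more downhill half has its saddle points at a median of 17%, the other half at 19%: in this class the bonds have come less far at the saddle points of the more downhill steps; this step is of the less downhill half. Its class beside two others computed alike, in the order of their median reaction energies; each gives that median and the median of how far the bonds have come at the saddle points: this step's own class, 118 steps: -76.2 kcal/mol, 18%; 45 steps of the kind a 1,3-dipolar cycloaddition of an azimine to an alkene: -26.9 kcal/mol, 39%; 158 steps of the kind a loss of carbon monoxide from a furan-2,3-dione to an alpha-oxoketene: +18.8 kcal/mol, 69%. Within 2 points of the median of this step's class: there lie eight of ten or more of its steps, and so much a next step of the class has to allow for; less far the more downhill that next step is. This step's reaction energy is better taken from ωB97M-V/def2-TZVP, which on the same geometries gives -82.0 kcal/mol. At ωB97M-V/def2-TZVP the median reaction energy for this step's class would be about -82 kcal/mol in place of -76.2 kcal/mol.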